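How high is the barrier of `Fc1ccc(/[N:9]=[CH:7]/[CH:2]=[CH:5]\[CH3:3])cc1>>Fc1ccc([NH:9]/[CH:7]=[CH:2]\[CH:5]=[CH2:3])cc1`, and is one number enough to state it?

Start with the bonds. H3-N9 has to form and H3-C3 has to break: the hydrogen H3 leaves the methyl carbon C3 and ends up on the imine nitrogen N9. The chain between those two atoms is rewritten with it. In the drawing, C3-C5 rises to a double bond, C2-C7 rises to a double bond, C5-C2 drops to a single bond and C7-N9 drops to a single bond. The fluorinated ring stays attached to N9 on both sides of the arrow.

As drawn, from left to right, this step is a [1,5] sigmatropic shift of hydrogen from a methyl group, cis to the imine carbon and facing the lone pair of nitrogen, to the nitrogen of a 1-azadiene, giving a dienamine.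

Your question splits into smaller ones. How high does the saddle point stand above the reactant? Does that height stay put when we change the kind of energy? What becomes of it when the method changes, and when the medium changes?

One convention comes ahead of any number: the setting, unless another is named: electronic energy, ωB97M-V/def2-TZVP//B3LYP-D3(BJ)/def2-SVP, the gas phase, with a barrier measured from the reactant at its lowest located minimum. The calculation finds a barrier of 31.0 kcal/mol at ωB97M-V/def2-TZVP//B3LYP-D3(BJ)/def2-SVP in the gas phase, in electronic energy, above the reactant at its lowest located minimum.

Now step away from the bare electronic energy, one term at a time. With zero-point energy included, the step has a barrier of 28.3 kcal/mol at ωB97M-V/def2-TZVP//B3LYP-D3(BJ)/def2-SVP in the gas phase, in electronic energy with zero-point energy, above the reactant at its lowest located minimum.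

The enthalpy of activation is the difference in enthalpy between the saddle point and the reactant, the heat term of the climb at constant pressure.

For this step, that term comes to a barrier of 27.6 kcal/mol at ωB97M-V/def2-TZVP//B3LYP-D3(BJ)/def2-SVP in the gas phase, in enthalpy, above the reactant at its lowest located minimum. Free energy comes next, with a barrier of 29.5 kcal/mol at ωB97M-V/def2-TZVP//B3LYP-D3(BJ)/def2-SVP in the gas phase, in free energy (harmonic, 1 atm), above the reactant at its lowest located minimum. Treating the low modes after Grimme gives a barrier of 29.2 kcal/mol at ωB97M-V/def2-TZVP//B3LYP-D3(BJ)/def2-SVP in the gas phase, in free energy (low modes after Grimme, 1 atm), above the reactant at its lowest located minimum.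

The standard state is the remaining choice. The harmonic treatment there gives a barrier of 29.5 kcal/mol at ωB97M-V/def2-TZVP//B3LYP-D3(BJ)/def2-SVP in the gas phase, in free energy (harmonic, 1 M), above the reactant at its lowest located minimum. The Grimme treatment gives a barrier of 29.2 kcal/mol at ωB97M-V/def2-TZVP//B3LYP-D3(BJ)/def2-SVP in the gas phase, in free energy (low modes after Grimme, 1 M), above the reactant at its lowest located minimum.

Now keep the geometries and change the method. Keeping the structures of the saddle point and of the minima on both sides as B3LYP-D3(BJ)/def2-SVP gave them, the barrier in electronic energy above the reactant at its lowest located minimum in the gas phase is 26.7 kcal/mol at B3LYP-D3(BJ)/def2-SVP, 32.4 kcal/mol at B3LYP/6-31G(d), 30.5 kcal/mol at ωB97X-D/def2-TZVP and 31.0 kcal/mol at ωB97M-V/def2-TZVP. Set against the method that made the geometries, the shifts are plain to state. In the first case, from B3LYP-D3(BJ)/def2-SVP to B3LYP/6-31G(d)//B3LYP-D3(BJ)/def2-SVP the barrier, counted from the reactant at its lowest located minimum, rises by 5.7 kcal/mol; both barriers are in electronic energy in the gas phase. In the second, from B3LYP-D3(BJ)/def2-SVP to ωB97X-D/def2-TZVP//B3LYP-D3(BJ)/def2-SVP the barrier, counted from the reactant at its lowest located minimum, rises by 3.8 kcal/mol; both barriers are in electronic energy in the gas phase.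

Last comes the medium, with two continuum models for each of two solvents. Going from the gas phase to a conductor-like polarizable continuum model of acetonitrile at B3LYP-D3(BJ)/def2-SVP, in electronic energy, raises the barrier, counted from the reactant at its lowest located minimum, by 1.4 kcal/mol. With the other model, going from the gas phase to the SMD (solvation model based on density) continuum model of acetonitrile at B3LYP-D3(BJ)/def2-SVP, in electronic energy, raises the barrier, counted from the reactant at its lowest located minimum, by 1.2 kcal/mol. For the second solvent, going from the gas phase to a conductor-like polarizable continuum model of toluene at B3LYP-D3(BJ)/def2-SVP, in electronic energy, moves the barrier, counted from the reactant at its lowest located minimum, by 0.7 kcal/mol: the two values count as about the same. Its other model tells us that going from the gas phase to the SMD (solvation model based on density) continuum model of toluene at B3LYP-D3(BJ)/def2-SVP, in electronic energy, moves the barrier, counted from the reactant at its lowest located minimum, by 0.3 kcal/mol: the two values count as about the same.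

That leaves the far end of the path, the dienamine.

The step has a reaction energy of 0.9 kcal/mol at B3LYP-D3(BJ)/def2-SVP in the gas phase, in electronic energy, between the minima at the two ends of the path. The path ends with a reaction energy of 2.3 kcal/mol at ωB97M-V/def2-TZVP//B3LYP-D3(BJ)/def2-SVP in the gas phase, in electronic energy, between the minima at the two ends of the path.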